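In `c1ccc(-[c:6]2nc[cH:4][n:8][n:1]2)cc1.CC[C:2]#[CH:9]>>CC[c:2]1[c:6](-c2ccccc2)nc[cH:4][cH:9]1.[N:8]#[N:1]` the bonds to make are C6-C2 and C4-C9, and the bonds to break are C6-N1 and N8-C4. The step drawn here, read from left to right, is a Diels-Alder reaction of a triazine or pyridazine with an alkyne in which dinitrogen leaves in the same kinetic step. From the saddle point the path followed at this level leads down to the aromatic ring and dinitrogen and passes the bicyclic adduct's geometry without stopping at a minimum.

The ring partner, `c1ccc(-[c:6]2nc[cH:4][n:8][n:1]2)cc1`, is a triazine: a ring of six atoms with three nitrogens, namely N1 and N8, bonded to each other, and a third, unlabelled nitrogen. Going round the ring from C6, one meets N1, N8, C4, an unlabelled ring carbon, the unlabelled nitrogen, and then C6 again. C6 carries a phenyl group and has a nitrogen on each side. C4 carries one hydrogen and stands between N8 and the unlabelled carbon. C6 and C4 lie opposite each other in the ring. The other molecule, `[CH:9]#[C:2]CC`, is a terminal alkyne: C2 and C9 share the triple bond, C2 carries an ethyl group, and C9 carries one hydrogen. As drawn, the ethyl-bearing C2 joins the phenyl-bearing C6, and the hydrogen-bearing C9 joins the hydrogen-bearing C4. N1 and N8 leave the ring as `N#N`, the two atoms joined by a triple bond. The new ring is the pyridine `CC[c:2]1[cH:9][cH:4]cn[c:6]1-c1ccccc1`, with six ring atoms and one nitrogen: C2 and C9 come from the alkyne, and the other four come from the triazine. In it C6 bears the phenyl group, C2 the ethyl group, and C9 and C4 one hydrogen each.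

Both barriers count from the separated molecules, at B3LYP-D3(BJ)/def2-SVP, with geometries and harmonic frequencies of that level, as ideal gases at 298.15 K and 1 atm each; in this class two molecules meet at the saddle point. Three terms lead from the electronic barrier to the free energy of activation: zero-point energy, thermal enthalpy, and minus the temperature times the entropy, each as a change. This step's barrier: 19.1 kcal/mol in electronic energy, 33.0 kcal/mol in free energy; the correction is +13.9 kcal/mol. Taken alone the entropy term amounts to +13.7 kcal/mol; joining two freely moving molecules into one unit at the saddle point trades translation and rotation for vibration. In the 40 steps counted for this class the median correction is +13.8 kcal/mol, four in five from +12.2 kcal/mol to +14.7 kcal/mol; this step's correction lies inside that range. To estimate a further step of this class, add 13.8 kcal/mol to its electronic barrier and expect to be within 1.6 kcal/mol, as for at least four in five counted steps. For this step the sum is 32.9 kcal/mol, the computed barrier 33.0 kcal/mol: a gap of 0.1 kcal/mol, inside the margin.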